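`CCOC(=O)/[CH:5]=[CH:1]/[CH2:2][N+:8](C)(C)[O-:9]`

Let us start with what sits on the reacting atoms. C5 carries the ester group and a double bond to C1. C2 is a methylene end bonded to C1 and to N8. N8 carries two methyl groups and the oxygen O9, with a formal plus charge on N8 and a formal minus charge on O9. We write the change on the board: `CCOC(=O)/[CH:5]=[CH:1]/[CH2:2][N+:8](C)(C)[O-:9]>>CCOC(=O)[C@H:5]([CH:1]=[CH2:2])[O:9][N:8](C)C`.

As drawn, from left to right, this step is a [2,3]-Meisenheimer rearrangement of an allylic amine oxide.

Reading the two sides, C5-O9 forms and C2-N8 breaks; C1-C2 rises to a double bond and C5-C1 drops to a single bond. The transition state we follow has the s-cis shape: the carbonyl oxygen on C5 stands on the same side of its bond to C5 as the double bond C5-C1.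

The forecaster mistakenly reasoned that the ester group would make C5 a ready target for the anionic oxygen O9, though a conjugated ester makes the far carbon, C1, the electrophilic end of the double bond. It reasoned that the ester conjugation lost as the double bond moves should raise the barrier. The forecaster reasoned that swapping a weak charge-separated nitrogen-oxygen bond and a carbon-nitrogen bond for a strong carbon-oxygen bond and a neutral nitrogen-oxygen single bond should make the step clearly downhill. It reasoned that the lost ester conjugation should offset part of that gain.

Now we need energies. What follows is electronic energy at ωB97M-V/def2-TZVP on geometries from B3LYP-D3(BJ)/def2-SVP in the gas phase, with each barrier counted from the reactant at its lowest located minimum, wherever nothing else is named.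

How high is the climb? It comes out as a 20.5 kcal/mol barrier at ωB97M-V/def2-TZVP//B3LYP-D3(BJ)/def2-SVP in the gas phase, in electronic energy, above the reactant at its lowest located minimum. The blind forecast of 24.0 kcal/mol for the barrier in electronic energy above the reactant at its lowest located minimum at ωB97M-V/def2-TZVP//B3LYP-D3(BJ)/def2-SVP in the gas phase proved 3.5 kcal/mol too high.

Now we move the zero to the path's own end. There the calculation reports a 20.5 kcal/mol barrier at ωB97M-V/def2-TZVP//B3LYP-D3(BJ)/def2-SVP in the gas phase, in electronic energy, above the minimum at the reactant end of the path.

Next we keep the geometries and change the level. The barrier in electronic energy above the reactant at its lowest located minimum in the gas phase, always with the saddle point and the minima on both sides as optimised at B3LYP-D3(BJ)/def2-SVP, comes to 8.5 kcal/mol at B3LYP-D3(BJ)/def2-SVP, 10.5 kcal/mol at B3LYP-D3(BJ)/6-31G(d), 22.1 kcal/mol at M06-2X/def2-TZVP, 15.4 kcal/mol at ωB97X-D/def2-SVP and 20.5 kcal/mol at ωB97M-V/def2-TZVP.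

We add the shifts to the board. For the first, in electronic energy in the gas phase, the change from B3LYP-D3(BJ)/def2-SVP to B3LYP-D3(BJ)/6-31G(d)//B3LYP-D3(BJ)/def2-SVP raises the barrier, counted from the reactant at its lowest located minimum, by 2.0 kcal/mol. For the second, in electronic energy in the gas phase, the change from B3LYP-D3(BJ)/def2-SVP to ωB97X-D/def2-SVP//B3LYP-D3(BJ)/def2-SVP raises the barrier, counted from the reactant at its lowest located minimum, by 6.9 kcal/mol. For the third, in electronic energy in the gas phase, the change from B3LYP-D3(BJ)/def2-SVP to M06-2X/def2-TZVP//B3LYP-D3(BJ)/def2-SVP raises the barrier, counted from the reactant at its lowest located minimum, by 13.6 kcal/mol.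

Where does the step lead? We find a reaction energy of -10.7 kcal/mol at B3LYP-D3(BJ)/def2-SVP in the gas phase, in electronic energy, between the minima at the two ends of the path. We also find a reaction energy of -9.0 kcal/mol at ωB97M-V/def2-TZVP//B3LYP-D3(BJ)/def2-SVP in the gas phase, in electronic energy, between the minima at the two ends of the path. Then comes a reaction energy of -11.6 kcal/mol at ωB97M-V/def2-TZVP//B3LYP-D3(BJ)/def2-SVP in the gas phase, in electronic energy, between the reactant and the product, each at its lowest located minimum. The blind forecast of -19.0 kcal/mol for the reaction energy in electronic energy between the reactant and the product, each at its lowest located minimum at ωB97M-V/def2-TZVP//B3LYP-D3(BJ)/def2-SVP in the gas phase proved 7.4 kcal/mol too low.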